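`CC[c:9]1o[cH:8][cH:6][cH:7]1.CC/[CH:1]=[N:4]/C`

I start with the ring of six reacting atoms at the saddle point: C9, C7, C6, C8, C1 and N4. I write the step down: `CC[c:9]1o[cH:8][cH:6][cH:7]1.CC/[CH:1]=[N:4]/C>>CC[C@:9]12O[C@H:8]([CH:6]=[CH:7]1)[C@@H:1](CC)[N:4]2C`.

On the left I read two molecules. One is a five-membered ring with an oxygen in it, an ethyl group on C9 and hydrogens on C8, C6 and C7. The other carries an ethyl group on C1 and a methyl group on N4, with a double bond between those two atoms. On the right they are one molecule. C8-C1 forms. C9-N4 forms. C1-N4 drops to a single bond. C8-C6 and C7-C9 drop to single bonds. C6-C7 rises to a double bond. The ring oxygen stays on C8 and C9, so it ends as a bridge between them.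

The step drawn here, read from left to right, is a hetero-Diels-Alder reaction of a diene with a heterodienophile.

C8-C1 and C9-N4 are the two new bonds. The saddle point that makes them is exo. It was optimised at B3LYP-D3(BJ)/def2-SVP, and so were the minima on both sides. That is the geometry's own level. Every other level I look at is a single point on those structures. I have three: B3LYP-D3(BJ)/def2-TZVP, M06-2X/def2-TZVP and PBE0-D3(BJ)/def2-TZVP. The first of them changes the basis set and nothing else. The other two carry that same basis set with another functional.

So I ask. What does each of these three do to the barrier? How high is the barrier at each? Which sign does the reaction energy carry at each?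

Energies are given in electronic energy at B3LYP-D3(BJ)/def2-SVP in the gas phase and a barrier is counted from the separated molecules, unless something else is named.

I take the basis set step alone. In electronic energy in the gas phase, the change from B3LYP-D3(BJ)/def2-SVP to B3LYP-D3(BJ)/def2-TZVP//B3LYP-D3(BJ)/def2-SVP raises the barrier, counted from the separated molecules, by 4.7 kcal/mol. Now the second functional. In electronic energy in the gas phase, the change from B3LYP-D3(BJ)/def2-SVP to M06-2X/def2-TZVP//B3LYP-D3(BJ)/def2-SVP raises the barrier, counted from the separated molecules, by 3.6 kcal/mol. Now the third. In electronic energy in the gas phase, the change from B3LYP-D3(BJ)/def2-SVP to PBE0-D3(BJ)/def2-TZVP//B3LYP-D3(BJ)/def2-SVP moves the barrier, counted from the separated molecules, by 0.0 kcal/mol: the two values count as about the same.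

With the shifts written down, I turn to the barriers, in the same order. I begin with a barrier of 23.3 kcal/mol above the separated molecules, in electronic energy at B3LYP-D3(BJ)/def2-SVP in the gas phase. Next in the order stands a barrier of 28.0 kcal/mol above the separated molecules, in electronic energy at B3LYP-D3(BJ)/def2-TZVP//B3LYP-D3(BJ)/def2-SVP in the gas phase. Then I write a barrier of 26.9 kcal/mol above the separated molecules, in electronic energy at M06-2X/def2-TZVP//B3LYP-D3(BJ)/def2-SVP in the gas phase. The list closes with a barrier of 23.3 kcal/mol above the separated molecules, in electronic energy at PBE0-D3(BJ)/def2-TZVP//B3LYP-D3(BJ)/def2-SVP in the gas phase.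

Now the two sides of the step, the molecules on the left against the product on the right. I keep the same order and start from a -0.5 kcal/mol reaction energy between the separate, relaxed molecules of the two sides, in electronic energy at B3LYP-D3(BJ)/def2-SVP in the gas phase. Then I note a 5.5 kcal/mol reaction energy between the separate, relaxed molecules of the two sides, in electronic energy at B3LYP-D3(BJ)/def2-TZVP//B3LYP-D3(BJ)/def2-SVP in the gas phase. Next comes a -1.1 kcal/mol reaction energy between the separate, relaxed molecules of the two sides, in electronic energy at M06-2X/def2-TZVP//B3LYP-D3(BJ)/def2-SVP in the gas phase. I end on a -4.2 kcal/mol reaction energy between the separate, relaxed molecules of the two sides, in electronic energy at PBE0-D3(BJ)/def2-TZVP//B3LYP-D3(BJ)/def2-SVP in the gas phase.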